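Student: In `C=C(C)[NH2+]C(=C)[NH-]`, how does the isopropenyl group get from one nitrogen to the other, and what does that cost?

Tutor: Start with what the drawing shows, using the labels in `C=[C:4]([NH-:5])[NH2+:2][C:9](=C)C`. C4 is a vinylic carbon that carries two nitrogens. N5 bears one hydrogen and a formal negative charge. N2 bears two hydrogens and a formal positive charge, and it also holds C9, the central carbon of the isopropenyl group, which carries a methyl group and a methylene end. In the product `C=[C:4]([NH:5][C:9](=C)C)[NH2:2]` the same group stands on N5, and both formal charges are gone. So N5-C9 forms and C9-N2 breaks. Both nitrogens stay attached to C4 throughout, so the reacting atoms N5, C4, N2 and C9 close a ring of four atoms at the transition state.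

Two questions are open. How close has C9 come to N5 at the saddle point, and how much of its hold on N2 is left? For reference, the optimised starting structure has C9-N2 measuring 1.46 Å at the reactant end of the path. In the saddle-point geometry, C9-N2 at the transition state, 1.65 Å, is shorter than N5-C9, 1.81 Å.

Lengths alone do not tell how far each bond has changed, and bond orders serve for that; the bond orders are of Wiberg's kind, in the IAO basis and the charges are IAO charges, at B3LYP-D3(BJ)/def2-SVP. The calculation finds a bond order of 0.53 for N5-C9 at the transition state and a bond order of 0.71 for C9-N2. Counted as progress, N5-C9 has covered 47% of the way to its product bond order, and C9-N2 has covered 27% of the way to its product bond order. Set side by side, at the transition state, C9-N2 is less advanced than N5-C9. Where between the two ends does this place the saddle point? On average the two forming and breaking bonds stand at 37% of their change in bond order at the transition state, and the transition state is early.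

Does the negative nitrogen give up charge on the way? The computed charges are -0.66 e on N5 at the reactant end of the path and -0.48 e on N5 at the transition state.

Now the energies, with one convention: unless something else is named, an energy here is an electronic energy at ωB97M-V/def2-TZVP on geometries from B3LYP-D3(BJ)/def2-SVP in the gas phase, and a barrier is counted from the minimum at the reactant end of the path. How high is the climb through the ring of four? The computed profile has a barrier in electronic energy above the minimum at the reactant end of the path at ωB97M-V/def2-TZVP//B3LYP-D3(BJ)/def2-SVP in the gas phase that comes to 30.4 kcal/mol. And where does the step end, once both formal charges are gone? The path closes with a reaction energy of -41.4 kcal/mol in electronic energy between the minima at the two ends of the path at ωB97M-V/def2-TZVP//B3LYP-D3(BJ)/def2-SVP in the gas phase.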